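On seeing `CC(C)(C)[C@H:4]([O:8][CH:6]=[CH2:2])[CH:3]=[CH2:5]`, the forecaster thought of a rearrangement in one concerted move through a chair-shaped ring of six reacting atoms. What the drawn structures demand is plain enough. O8-C4 breaks and C2-C5 forms. C6-O8 rises to a double bond and C4-C3 rises to a double bond. C2-C6 drops to a single bond, and C3-C5 drops to a single bond. The product is the aldehyde `CC(C)(C)/[CH:4]=[CH:3]/[CH2:5][CH2:2][CH:6]=[O:8]`.

The tert-butyl group stands on C4, the carbon that parts from oxygen. The forecaster reasoned that this group would steady the partial positive character growing on C4 as the bond to oxygen lets go. It also expected some relief as C4 goes from tetrahedral to planar. From both effects the forecaster concluded that the breaking bond should be stretched beyond a normal single bond, while the new carbon-carbon contact should still be long. For the barrier, the forecaster assumed that the tert-butyl group could find a comfortable place on the chair and would cost next to nothing. It thought the help at C4 might bring the barrier somewhat under that of the unsubstituted parent. The forecaster judged the reaction to be clearly exothermic, so that the transition state should not be late. With one bond stretched and the other partly made, the position was expected to be central.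

Now to the optimised saddle point, which has a single imaginary frequency of 378i cm-1 and a chair shape for its ring of six reacting atoms. The breaking bond starts with O8-C4 at 1.43 Å at the reactant end of the path, and the saddle point has O8-C4 at 1.96 Å at the transition state. On this distance, the forecast of 2.00 Å for O8-C4 was 0.04 Å too long, which counts as a hit. The new bond shows C2-C5 at 2.41 Å, on its way to C2-C5 at 1.54 Å at the product end of the path. The blind forecast of 2.25 Å for C2-C5 at the transition state was 0.16 Å too short.

How far have the two bonds come? A word on the measure: the bond orders are of Wiberg's kind, in the IAO basis and the charges are IAO charges, at B3LYP-D3(BJ)/def2-SVP. By that measure O8-C4 stands at 56% of its change in bond order at the transition state, and C2-C5 stands at 29% of its change in bond order. In the calculation, the two forming and breaking bonds have made 42% of their change in bond order on average. As to where the saddle point lies along the way, the blind forecast that the transition state would be central holds: the transition state is central.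

What remains is the height of the climb. The convention: barriers are counted from the reactant at its lowest located minimum; unless something else is named they are given in free energy (low modes after Grimme, 1 M), in the gas phase, at ωB97M-V/def2-TZVP//B3LYP-D3(BJ)/def2-SVP. The overall change comes out as a -17.1 kcal/mol reaction energy in free energy (low modes after Grimme, 1 M) between the separate, relaxed molecules of the two sides at ωB97M-V/def2-TZVP//B3LYP-D3(BJ)/def2-SVP in the gas phase. The functional matters for the climb: on the geometries optimised at B3LYP-D3(BJ)/def2-SVP, the saddle point's and those of the minima on both sides, the barrier in free energy (low modes after Grimme, 1 M) above the reactant at its lowest located minimum in the gas phase comes to 25.0 kcal/mol at B3LYP-D3(BJ)/def2-SVP, 23.6 kcal/mol at B3LYP-D3(BJ)/def2-TZVP, 26.5 kcal/mol at PBE0-D3(BJ)/def2-TZVP, 30.2 kcal/mol at ωB97X-D/6-311+G(d,p) and 30.7 kcal/mol at ωB97M-V/def2-TZVP. Against the final value in that series, the blind forecast of 28.5 kcal/mol for the barrier in free energy (low modes after Grimme, 1 M) above the reactant at its lowest located minimum at ωB97M-V/def2-TZVP//B3LYP-D3(BJ)/def2-SVP in the gas phase was 2.2 kcal/mol too low.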